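How high is the barrier of the step `Br[c:8]1[cH:6][cH:4]o[cH:2]1.O=C1C=C(Cl)C(=O)[CH:7]=[CH:9]1>>O=C1C=C(Cl)C(=O)[C@H:7]2[C@H:2]3O[C@H:4]([CH:6]=[C:8]3Br)[C@@H:9]12` at each level of theory, and how far do the values differ?

The five-membered ring of `Br[c:8]1[cH:6][cH:4]o[cH:2]1` holds one oxygen, and C2 and C4 are the two carbons bonded to it. Bromine stands on C8, the neighbour of C2, while C6, the neighbour of C4, bears hydrogen. In `O=C1[CH:9]=[CH:7]C(=O)C(Cl)=C1`, a six-membered ring with two carbonyl groups, C7 and C9 share a double bond and each bears hydrogen. Each of the two is bonded to a carbonyl carbon, and chlorine stands on the other ring double bond. C4-C9 and C2-C7 are the new bonds. C6-C8 rises to a double bond, and C9-C7 drops to a single bond. As drawn, from left to right, this step is a Diels-Alder reaction. At the saddle point the reacting atoms form a ring of six atoms, and the transition state is exo.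

The saddle point and the minima on both sides were optimised at B3LYP-D3(BJ)/def2-SVP in the gas phase, and every other level is a single point on those geometries. What barrier does each level give? What reaction energy goes with it? Unless the sentence names something else, read every energy as electronic energy at B3LYP-D3(BJ)/def2-SVP in the gas phase and every barrier as measured from the separated molecules. The geometry's own level gives an 11.5 kcal/mol barrier in electronic energy above the separated molecules at B3LYP-D3(BJ)/def2-SVP in the gas phase. A single point on those geometries gives a 10.8 kcal/mol barrier in electronic energy above the separated molecules at B3LYP-D3(BJ)/6-31G(d)//B3LYP-D3(BJ)/def2-SVP in the gas phase. The next single point gives a 21.5 kcal/mol barrier in electronic energy above the separated molecules at B3LYP/def2-SVP//B3LYP-D3(BJ)/def2-SVP in the gas phase. The remaining one gives a 20.9 kcal/mol barrier in electronic energy above the separated molecules at B3LYP/6-31G(d)//B3LYP-D3(BJ)/def2-SVP in the gas phase.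

Now the reaction energies, in the same order of levels. The step starts from a -9.2 kcal/mol reaction energy in electronic energy between the separate, relaxed molecules of the two sides at B3LYP-D3(BJ)/def2-SVP in the gas phase. The single points then give a -10.8 kcal/mol reaction energy in electronic energy between the separate, relaxed molecules of the two sides at B3LYP-D3(BJ)/6-31G(d)//B3LYP-D3(BJ)/def2-SVP in the gas phase. Next stands a 0.0 kcal/mol reaction energy in electronic energy between the separate, relaxed molecules of the two sides at B3LYP/def2-SVP//B3LYP-D3(BJ)/def2-SVP in the gas phase. The series closes with a -1.6 kcal/mol reaction energy in electronic energy between the separate, relaxed molecules of the two sides at B3LYP/6-31G(d)//B3LYP-D3(BJ)/def2-SVP in the gas phase.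

How far does each barrier lie from the one at the geometry's own level? From B3LYP-D3(BJ)/def2-SVP to B3LYP-D3(BJ)/6-31G(d)//B3LYP-D3(BJ)/def2-SVP the barrier, counted from the separated molecules, moves by 0.7 kcal/mol: the two values count as about the same; both barriers are in electronic energy in the gas phase. What does the dispersion term do at the geometry's own level? At B3LYP-D3(BJ)/def2-SVP, in electronic energy, the D3(BJ) dispersion term lowers the barrier, counted from the separated molecules, by 10.0 kcal/mol. Which shift remains? From B3LYP-D3(BJ)/def2-SVP to B3LYP/6-31G(d)//B3LYP-D3(BJ)/def2-SVP the barrier, counted from the separated molecules, rises by 9.4 kcal/mol; both barriers are in electronic energy in the gas phase.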